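`O=C[C:3]([CH:1]=[CH2:7])=[CH2:4].Fc1c(F)c(F)c(C[CH:8]=[O:9])c(F)c1F`

Groups come first. In the left molecule C3 carries a formyl group and is bonded to C1 and C4. C1 is double-bonded to the methylene end C7, and C3 is double-bonded to the methylene end C4. The right molecule is an aldehyde: C8 is double-bonded to O9 and carries a pentafluorobenzyl group.

I write the step out: `O=C[C:3]([CH:1]=[CH2:7])=[CH2:4].Fc1c(F)c(F)c(C[CH:8]=[O:9])c(F)c1F>>O=C[C:3]1=[CH:1][CH2:7][C@@H:8](Cc2c(F)c(F)c(F)c(F)c2F)[O:9][CH2:4]1`

C7-C8 forms. C4-O9 forms. C1-C3 rises to a double bond. C7-C1 drops to a single bond. C3-C4 drops to a single bond. C8-O9 drops to a single bond. The product ring counts six atoms.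

As drawn, from left to right, this step is a hetero-Diels-Alder reaction of a diene with a heterodienophile.

The forecaster reasoned that the formyl group would pull electron density out of the diene. It reasoned that the pentafluorobenzyl group would make the carbonyl carbon more electrophilic. The forecaster concluded that two electron-poor partners would be a poor polarity match. With no strong donor present, the barrier should resemble those of carbonyl partners with unactivated dienes. For the overall energy, the forecaster reasoned that two pi bonds would be traded for two sigma bonds, one of them a strong carbon-oxygen bond. The product should also keep its ring double bond conjugated with the aldehyde. So the step should run clearly downhill. The loss of the diene's conjugation should keep it from being extremely exothermic.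

Now I fix the convention: unless the sentence names something else, read every energy as electronic energy at ωB97M-V/def2-TZVP on geometries from B3LYP-D3(BJ)/def2-SVP in the gas phase and every barrier as measured from the separated molecules.

The calculation places the saddle point at a barrier of 23.5 kcal/mol at ωB97M-V/def2-TZVP//B3LYP-D3(BJ)/def2-SVP in the gas phase, in electronic energy, above the separated molecules.

On the height of this barrier, the blind forecast of 24.0 kcal/mol for the barrier in electronic energy above the separated molecules at ωB97M-V/def2-TZVP//B3LYP-D3(BJ)/def2-SVP in the gas phase proved 0.5 kcal/mol too high, which counts as a hit.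

I turn to the vibrations and take a barrier of 25.5 kcal/mol at ωB97M-V/def2-TZVP//B3LYP-D3(BJ)/def2-SVP in the gas phase, in electronic energy with zero-point energy, above the separated molecules.

Enthalpy comes next, with a barrier of 24.7 kcal/mol at ωB97M-V/def2-TZVP//B3LYP-D3(BJ)/def2-SVP in the gas phase, in enthalpy, above the separated molecules.

Free energy is my next stop, and I read a barrier of 38.8 kcal/mol at ωB97M-V/def2-TZVP//B3LYP-D3(BJ)/def2-SVP in the gas phase, in free energy (harmonic, 1 atm), above the separated molecules.

Grimme's treatment of low modes gives each vibration an entropy between that of a harmonic oscillator and that of a free rotor, the softer the vibration the closer to the rotor, while zero-point energy and enthalpy stay harmonic.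

That treatment gives a barrier of 40.0 kcal/mol at ωB97M-V/def2-TZVP//B3LYP-D3(BJ)/def2-SVP in the gas phase, in free energy (low modes after Grimme, 1 atm), above the separated molecules.

The standard state is the last thing I change. The harmonic treatment now gives a barrier of 36.9 kcal/mol at ωB97M-V/def2-TZVP//B3LYP-D3(BJ)/def2-SVP in the gas phase, in free energy (harmonic, 1 M), above the separated molecules. The low-mode treatment gives a barrier of 38.1 kcal/mol at ωB97M-V/def2-TZVP//B3LYP-D3(BJ)/def2-SVP in the gas phase, in free energy (low modes after Grimme, 1 M), above the separated molecules.

Now I move the starting point to the minimum at the reactant end. Here I find a barrier of 28.6 kcal/mol at ωB97M-V/def2-TZVP//B3LYP-D3(BJ)/def2-SVP in the gas phase, in electronic energy, above the complex of the two partners. The low-mode count gives a barrier of 31.8 kcal/mol at ωB97M-V/def2-TZVP//B3LYP-D3(BJ)/def2-SVP in the gas phase, in free energy (low modes after Grimme, 1 M), above the complex of the two partners.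

Last, I ask where the step leads.

The path has a reaction energy of -22.7 kcal/mol at ωB97M-V/def2-TZVP//B3LYP-D3(BJ)/def2-SVP in the gas phase, in electronic energy, between the minima at the two ends of the path.

The smaller basis gives a reaction energy of -21.3 kcal/mol at B3LYP-D3(BJ)/def2-SVP in the gas phase, in electronic energy, between the minima at the two ends of the path.

The free molecules give a reaction energy of -32.7 kcal/mol at ωB97M-V/def2-TZVP//B3LYP-D3(BJ)/def2-SVP in the gas phase, in electronic energy, between the separate, relaxed molecules of the two sides.

The blind forecast of -19.0 kcal/mol for the reaction energy in electronic energy between the separate, relaxed molecules of the two sides at ωB97M-V/def2-TZVP//B3LYP-D3(BJ)/def2-SVP in the gas phase proved 13.7 kcal/mol too high.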